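Three bonds to settle in `CC(C)(C)C[C:8]#[CH:5].C1CO[BH:4]O1>>CC(C)(C)C/[CH:8]=[CH:5]/[B:4]1OCCO1`: C5-B4 forms, C8-H4 forms, B4-H4 breaks.

I start with the atoms. C5 is the end carbon of the triple bond and carries one hydrogen. C8 is the inner carbon, and it carries the methylene that leads to the tert-butyl group. B4 stands in a five-membered ring with two oxygens and two carbons, and H4 is the one hydrogen on it. As drawn, B4 ends on C5 and H4 ends on C8. C5-C8 is triple on the left and double on the right.

As drawn, from left to right, this step is a hydroboration of an alkyne by a free monomeric borane, boron and hydrogen adding to one side over four centres.

Now the height of the step. I work from one set of structures: the saddle point and the minima on both sides were optimised at B3LYP-D3(BJ)/def2-SVP in gas phase. Every other level I use is a single point on those structures. Two questions are open. How high is the barrier at each level? How far does the number differ from one level to another?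

Here the level is B3LYP-D3(BJ)/def2-SVP in the gas phase, energies are told in electronic energy and a barrier is measured from the separated molecules, save where something else is named.

I begin with the level of the optimisation. For the climb to the saddle point, the calculation finds a barrier of 30.5 kcal/mol in electronic energy above the separated molecules at B3LYP-D3(BJ)/def2-SVP in the gas phase. For the step as a whole, I note a reaction energy of -51.4 kcal/mol in electronic energy between the separate, relaxed molecules of the two sides at B3LYP-D3(BJ)/def2-SVP in the gas phase.

I take one change at a time. I keep the basis set and change the functional, which brings me to B3LYP/def2-SVP. The climb now comes out as a barrier of 36.6 kcal/mol in electronic energy above the separated molecules at B3LYP/def2-SVP//B3LYP-D3(BJ)/def2-SVP in the gas phase. From B3LYP-D3(BJ)/def2-SVP to B3LYP/def2-SVP//B3LYP-D3(BJ)/def2-SVP the barrier, counted from the separated molecules, rises by 6.1 kcal/mol; both barriers are in electronic energy in the gas phase. The two sides of the step stand apart by a reaction energy of -47.3 kcal/mol in electronic energy between the separate, relaxed molecules of the two sides at B3LYP/def2-SVP//B3LYP-D3(BJ)/def2-SVP in the gas phase.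

One name remains, and it swaps the basis set: B3LYP/6-31G(d). For the step as a whole, I write down a reaction energy of -47.1 kcal/mol in electronic energy between the separate, relaxed molecules of the two sides at B3LYP/6-31G(d)//B3LYP-D3(BJ)/def2-SVP in the gas phase. For the climb, I write down a barrier of 38.4 kcal/mol in electronic energy above the separated molecules at B3LYP/6-31G(d)//B3LYP-D3(BJ)/def2-SVP in the gas phase. From B3LYP-D3(BJ)/def2-SVP to B3LYP/6-31G(d)//B3LYP-D3(BJ)/def2-SVP the barrier, counted from the separated molecules, rises by 7.9 kcal/mol; both barriers are in electronic energy in the gas phase.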